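`Br[C:3]#[N+:6][O-:9].C[C:2](C)=[CH:4]C=O>>C[C:2]1(C)[O:9][N:6]=[C:3](Br)[C@H:4]1C=O`

`Br[C:3]#[N+:6][O-:9].CC(=O)OC[CH:4]=[C:2](C)C>>CC(=O)OC[C@@H:4]1[C:3](Br)=[N:6][O:9][C:2]1(C)C`

As drawn, from left to right, either reaction is a 1,3-dipolar cycloaddition of a nitrile oxide to an alkene.

Both reactions use the same nitrile oxide, a chain of C3, N6 and O9 with bromine on C3, a formal positive charge on N6 and a formal negative charge on O9. Both alkenes also share one end: C2 carries two methyl groups and is joined by a double bond to C4, which carries one hydrogen. In both reactions two new bonds form, C3-C4 and O9-C2, and no bond breaks as drawn. C4-C2 drops to a single bond, and C3-N6, drawn as a triple bond in the nitrile oxide, is drawn as a double bond in the product. The one group that is changed is the remaining substituent on C4, an atom that gains a bond. In the formyl member this substituent is an aldehyde group, with its carbon bonded directly to C4. In the acetoxymethyl member it is a methylene carbon bonded to C4 and to the oxygen of an acetate ester. Each product is an isoxazoline, a ring of five atoms running C2, O9, N6, C3, C4, with bromine on C3, two methyl groups on C2, and the formyl or acetoxymethyl group on C4, now a stereocentre.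

Both kinds of energy rest on the geometries computed at B3LYP-D3(BJ)/def2-SVP, and the harmonic frequencies are computed there too; two barriers that lie 1.0 kcal/mol or less apart count as too close to call; both members' barriers are counted from the separated molecules; the level B3LYP-D3(BJ)/def2-SVP and the gas phase apply to every barrier here; 298.15 K and 1 atm, ideal gas, are the conditions of the free energies; the free energy, unlike the electronic energy, counts that two separate molecules give up free motion to reach one saddle point.

For the formyl member the barrier in electronic energy is 5.5 kcal/mol, for the acetoxymethyl member it is 5.7 kcal/mol, a gap of 0.2 kcal/mol: too close to call.

The barriers in free energy are 18.1 kcal/mol for the formyl member and 16.5 kcal/mol for the acetoxymethyl member: the two lie 1.6 kcal/mol apart, and the acetoxymethyl member has the lower barrier.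

Between electronic energy and free energy the two barriers move by +12.6 kcal/mol (the formyl member) and +10.8 kcal/mol (the acetoxymethyl member); the gap, the acetoxymethyl member's barrier less the formyl member's, goes from +0.2 kcal/mol to -1.6 kcal/mol: a move of 1.8 kcal/mol.

Among 781 counted pairs that 884 reactions of the class form, the same change of the kind of energy moves a barrier by 13.0 kcal/mol in the median and a pair's gap by 0.4 kcal/mol, sizes without sign; eight of ten gaps move by 0.8 kcal/mol or less; 445 of the pairs have a gap that is called in electronic energy: in free energy the order is kept in 367 of these, turned round in none and too close to call in 78; this pair is among those counted.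

When a further pair of the class is taken up, what the gap is in electronic energy serves as the estimate in free energy, and eight of ten stay within 0.8 kcal/mol of that; the barriers themselves move at least twice as far: 13.0 kcal/mol in the median against 0.4 kcal/mol; these numbers leave aside how near the harmonic treatment comes to the truth.

This pair's own move of the gap, 1.8 kcal/mol, lies beyond the 0.8 kcal/mol that covers eight cases of ten; and an order that cannot be called in electronic energy is called in free energy: the lower barrier is the acetoxymethyl member's.

How often such an estimate holds was counted on some computed cases of the class; for further cases it may hold less often.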